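The bonds at stake in `COC(=O)[C:4](=[CH2:1])[CH2:8][S@@+:2](C)[CH-:3]C(=O)OC>>COC(=O)[C:4]([CH2:1][C@H:3](C(=O)OC)[S:2]C)=[CH2:8]` are C1-C3, which forms, and C8-S2, which breaks. As drawn, from left to right, this step is a [2,3]-sigmatropic rearrangement of an allylic sulfonium or ammonium ylide. Reading the labels, S2 is a sulfur with a positive formal charge and a methyl group, bonded to both C3 and C8. C3 bears a negative formal charge, a hydrogen and an ester group. C8 is a methylene carbon linking S2 to C4, and C4 bears another ester group and a double bond to the methylene end C1. The atoms C3, S2, C8, C4 and C1 make an open chain, and the new bond links its two ends. The double bond moves as well: C1-C4 drops to a single bond and C4-C8 rises to a double bond. In the product, C3 is bonded to C1, S2, a hydrogen and its ester group, and S2 is a neutral sulfur that keeps its methyl group.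

How far apart are the reacting atoms at the saddle point, how far has each bond changed, and where does that point lie between reactant and product? Charges are IAO charges and bond orders are Wiberg bond orders in the IAO basis, at B3LYP-D3(BJ)/def2-SVP. The reactant has a C8-S2 distance of 1.90 Å at the reactant end of the path. The optimised saddle point has C1-C3 at 2.49 Å and C8-S2 at 2.30 Å at the transition state, and the forming bond ends with a C1-C3 distance of 1.53 Å at the product end of the path. Its bond orders include a bond order of 0.27 for C1-C3 at the transition state and a bond order of 0.45 for C8-S2. Along the carbon chain, the same structure has a bond order of 1.53 for C1-C4 and a bond order of 1.31 for C4-C8. Which of the two drawn bond changes has come further? At the transition state, C8-S2 is further along than C1-C3. In numbers, C1-C3 has covered 26% of the way to its product bond order at the transition state, and C8-S2 has covered 45% of the way to its product bond order. On average the two forming and breaking bonds stand at 36% of their change in bond order, and the saddle point is early. The path has a single stage.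

What becomes of the opposite formal charges on the way to the saddle point? The sulfur carries 0.73 e on S2 at the reactant end of the path and 0.50 e on S2 at the transition state. The carbanion centre carries -0.61 e on C3 at the reactant end of the path and -0.47 e on C3 at the transition state.

How high is the climb, and where does the step end? Unless the sentence names something else, read every energy as electronic energy at ωB97M-V/def2-TZVP on geometries from B3LYP-D3(BJ)/def2-SVP in the gas phase and every barrier as measured from the reactant at its lowest located minimum. The calculation gives a 15.5 kcal/mol barrier at ωB97M-V/def2-TZVP//B3LYP-D3(BJ)/def2-SVP in the gas phase, in electronic energy, above the reactant at its lowest located minimum. The step closes with a reaction energy of -34.1 kcal/mol at ωB97M-V/def2-TZVP//B3LYP-D3(BJ)/def2-SVP in the gas phase, in electronic energy, between the reactant and the product, each at its lowest located minimum.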